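How do I read the step `CC[C@H:3]1[CH:1]=[CH:2][CH2:7][N:5]=[N:9]1>>CC/[CH:3]=[CH:1]\[CH:2]=[CH2:7].[N:5]#[N:9]`, and what should I allow for its barrier?

Start with the bonds, reading the labels. C3-N9 breaks and C7-N5 breaks. Those two are the links that tie the nitrogen pair to carbon. What is made lies between atoms that are already neighbours: C3-C1 rises to a double bond, C2-C7 rises to a double bond, and N5-N9 rises to a triple bond, while C1-C2 drops to a single bond.

The step drawn here, read from left to right, is a retro-Diels-Alder loss of dinitrogen from a 3,6-dihydropyridazine to a diene.

Now look at the reactant, `CC[C@H:3]1[CH:1]=[CH:2][CH2:7][N:5]=[N:9]1`. Its six-membered ring runs C3, C1, C2, C7, N5, N9 and back to C3. It holds one double bond between C1 and C2 and another between N5 and N9. C3 is the one substituted ring atom: it carries an ethyl group and a hydrogen, and it is a stereocentre as drawn. C7 is a methylene carbon with no substituent. C1 and C2 each carry one hydrogen, and the two nitrogens carry none. So the two carbons that part from nitrogen differ: C3 bears the ethyl group and C7 bears two hydrogens.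

The ring is gone on the right, where two molecules stand: dinitrogen, `N#N`, and the open-chain diene `CC/[CH:3]=[CH:1]\[CH:2]=[CH2:7]`. There C3 is a doubly bonded carbon that still bears the ethyl group and is no longer a stereocentre, C7 is a terminal methylene, and the double bond at C3 is drawn cis, with the ethyl group and C2 on one side.

The geometries come from B3LYP-D3(BJ)/def2-SVP; the barriers, electronic energies in the gas phase, count from the reactant at its lowest located minimum. Between B3LYP/def2-SVP and B3LYP-D3(BJ)/def2-SVP this step's barrier moves by +0.6 kcal/mol: from 11.6 kcal/mol to 12.2 kcal/mol. Its class, 326 steps computed alike, has a median of -0.2 kcal/mol for that change, with eight of ten from -0.8 kcal/mol to +0.4 kcal/mol: this step lies over the upper end of that span. A small median move, -0.2 kcal/mol: on a next step of this class computed alike allow for 0.6 kcal/mol around the barrier at B3LYP/def2-SVP with the median added: so near the sum came to the barrier at B3LYP-D3(BJ)/def2-SVP in eight of ten or more of these steps. On this step itself 11.6 kcal/mol with the median added gives 11.4 kcal/mol, 0.8 kcal/mol from the 12.2 kcal/mol at B3LYP-D3(BJ)/def2-SVP: outside that allowance.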